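Bonds to make and break, by atom label, reading from `C1CC1[N+:9](=[CH2:1])[O-:2].C/[CH:7]=[CH:5]/C=O>>C[C@H:7]1[CH2:1][N:9](C2CC2)[O:2][C@@H:5]1C=O`. The step drawn here, read from left to right, is a 1,3-dipolar cycloaddition of a nitrone to an alkene. Two new bonds: C1-C7 forms and O2-C5 forms. On the other side of the ledger stand two double bonds: C1-N9 drops to a single bond, and C7-C5 drops to a single bond. Now the partners. One molecule is a nitrone: C1 is a methylene end, double-bonded to N9, which carries the formal plus charge and a cyclopropyl group, and O2 sits on N9 with the formal minus charge. The other is a trans alkene with the double bond C7-C5, where C7 bears a methyl group and C5 a formyl group. The product has a saturated five-membered ring of C1, N9, O2, C5 and C7, with the formal charges gone; C7 and C5 are now stereocentres, still bearing the methyl and the formyl group. At the saddle point the reacting atoms form a ring of five atoms. This saddle point is the exo one, with formyl as the reference group, and it is s-cis: the carbonyl oxygen lies on the same side of its bond to C5 as the double bond C7-C5. In this class two molecules meet at the saddle point; its barriers here are measured from the separated molecules, at B3LYP-D3(BJ)/def2-SVP, on that level's own geometries and harmonic frequencies, each gas ideal at 1 atm, 298.15 K. The Gibbs free energy of activation is the electronic barrier plus the changes in zero-point energy and thermal enthalpy, plus the entropy term, which is minus the temperature times the change in entropy. In free energy the barrier of this step reads 18.8 kcal/mol, in electronic energy 4.0 kcal/mol: they differ by the correction, +14.8 kcal/mol. At the saddle point the two partners travel and tumble as one body; the free motion that is lost shows in the entropy term, +13.7 kcal/mol by itself. The class is counted over 318 steps: their median correction is +14.6 kcal/mol, and four in five of them fall between +13.6 kcal/mol and +15.5 kcal/mol; the step told here lies inside that range. A margin of 1.0 kcal/mol around the electronic barrier plus 14.6 kcal/mol took in at least four in five of these steps: keep it for a further step. Checked on this step itself: 18.6 kcal/mol from the rule, 18.8 kcal/mol from the calculation, a distance of 0.2 kcal/mol, inside the margin. With the geometries unchanged, a better level, ωB97M-V/def2-TZVP, gives this step an electronic barrier of 11.0 kcal/mol.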